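A: `[Pd+:6]<-1(<-[CH2:4]=[CH:1]1C(OC)=O)([c:5]1c(cccc1)C(=O)S[C@]12C(=O)NC([C@@H]2CCC1)=O)(<-[P:3](C)(C)C)<-[P:2](C)(C)C>>[Pd+:6]<-1([C@@H:1](C(=O)OC)[CH2:4][c:5]21c(C(S[C@@]13C(NC(=O)[C@@H]1CCC3)=O)=O)cccc2)(<-[P:2](C)(C)C)<-[P:3](C)(C)C`. Begin at the imide ring, whose nitrogen carries a hydrogen and which is fused to a saturated carbon ring. The drawing marks the configuration at both fusion carbons. One of them carries sulfur, and the sulfur leads through a thioester carbonyl to a benzene ring. The ring carbon beside that carbonyl is C5, and it sits on Pd6. A neural network potential named OrbMol v2 provided both geometries and energies.

B: What else sits on the metal?

A: In the starting complex Pd6 carries two trimethylphosphine ligands. The alkene C1-C4 is there too, with a methyl ester on C1, and C4 is its bare methylene end. An arrow in the drawing marks a ligand atom that lends electrons to the metal, and neighbouring carbons with arrows are held side-on as one unit.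

B: What happens to these groups?

A: The step is the shift of an aryl carbon from cationic palladium to a bound alkene. As drawn, C5-C4 forms, Pd6-C4 breaks, C1-C4 drops from a double to a single bond and Pd6-C5 loosens. In the end form C1 carries Pd6 and the ester, with a methylene group, C4, as its neighbour.

B: Which atoms stand opposite each other on Pd6?

A: At the start C5 stands across Pd6 from P2, at the end C1 from P3; forms with the ligands rearranged were not examined.

B: Does the alkene need a turn first?

A: The alkene starts near the plane of the other ligands, so no turn from an upright form is in the barrier.

B: What becomes of C5 in the end form?

A: At the end C5 still fills a site on Pd6, and the drawing gives this looser hold as an arrow.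

B: What charge does the whole complex carry?

A: The whole bears one positive charge in all, and no counterion was included.

B: Now the shape, point by point. How do the contacts around C5 and C4 read?

A: At the transition state C5-C4 is 2.01 Å; it is 2.65 Å in the reactant form and 1.52 Å in the product form. Pd6-C5 is 2.06 Å in the reactant form and 2.16 Å in the transition structure. Pd6-C4 goes from 2.40 Å in the reactant form to 2.35 Å in the transition state and to 2.76 Å in the product form.

B: And the alkene carbons?

A: C1-C4 moves from 1.35 Å in the reactant form to 1.42 Å at the saddle point and to 1.52 Å in the product form. At the saddle point Pd6-C1 is 2.12 Å, in the product form 2.07 Å.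

B: What do the phosphines do meanwhile?

A: Pd6-P2 runs from 2.40 Å through 2.31 Å at the saddle to 2.26 Å. Pd6-P3 measures 2.33 Å at the transition state, against 2.29 Å in the reactant form and 2.40 Å in the product form. The angle P2-Pd6-P3 passes from 96° through 97° in the transition state to 99°.

B: How were the energies obtained?

A: OrbMol v2 aims to copy ωB97M-V/def2-TZVPD, and a small network taught at this level on like steps corrected the electronic energies.

B: And what do the figures stand for?

A: The zero is the starting form, with gas-phase electronic energy. This step has an activation barrier of 9.5 kcal/mol. A single starting conformer stands behind the barrier. Counted from the start, the final form is 11.2 kcal/mol lower.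

B: Where does this stand in the whole cycle?

A: This is one step of the cycle, from a complex treated as formed.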